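`C[C:9]#[N+:6][CH2-:7].CS[C:4]#[CH:1]>>CS[C:4]1=[CH:1][C:9](C)=[N:6][CH2:7]1`

`C[C:9]#[N+:6][CH2-:7].C[Si](C)(C)[C:4]#[CH:1]>>C[Si](C)(C)[C:4]1=[CH:1][C:9](C)=[N:6][CH2:7]1`

The pair shown is made of two reactions of a single class: each time, from left to right as drawn, a 1,3-dipolar cycloaddition of a nitrile ylide to an alkyne.

The nitrile ylide is the same in both reactions, `C[C:9]#[N+:6][CH2-:7]`: a methyl group on C9, C9 triply bonded to N6, and N6 joined to the methylene end C7, with the positive formal charge on N6 and the negative one on C7. Its partner each time is a terminal alkyne, with C1 as the end carbon carrying hydrogen and C4 as the inner carbon. In the methylthio member that alkyne is `CS[C:4]#[CH:1]`, and in the trimethylsilyl member it is `C[Si](C)(C)[C:4]#[CH:1]`. The right-hand side of each reaction is one neutral molecule with a five-membered ring containing a single nitrogen: `CS[C:4]1=[CH:1][C:9](C)=[N:6][CH2:7]1` for the methylthio member and `C[Si](C)(C)[C:4]1=[CH:1][C:9](C)=[N:6][CH2:7]1` for the trimethylsilyl member. Read round, the ring runs C4, C1, C9, N6, C7 and back to C4. The right-hand side has two bonds that the left-hand side lacks, C9-C1 and C7-C4. No link between two atoms is gone: C1-C4 is triple on the left and double on the right, and the triple bond at N6 is a double bond on the right. The one group changed is the substituent on C4: methylthio, attached through sulfur, in the methylthio member, and trimethylsilyl, attached through silicon, in the trimethylsilyl member. On both sides it sits directly on C4, an atom whose bonds change, and on the right-hand side it stands next to C1 and C7.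

The same structures, those optimised at B3LYP-D3(BJ)/def2-SVP, are used at both levels; which member has the lower, that is the more negative, reaction energy is said only for differences above 1.0 kcal/mol; for both members the reaction energy is taken between the separate, relaxed molecules of the two sides, right-hand side less left-hand side; the four reaction energies are electronic energies, computed for the gas phase.

Taken at B3LYP-D3(BJ)/def2-SVP, the reaction energy is -97.4 kcal/mol in the methylthio member's case and -87.9 kcal/mol in the trimethylsilyl member's: a difference of 9.5 kcal/mol, and the methylthio member lies lower.

For the reaction energy at ωB97M-V/def2-TZVP the calculation returns -100.2 kcal/mol for the methylthio member and -90.2 kcal/mol for the trimethylsilyl member, so that the methylthio member lies 10.0 kcal/mol lower.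

The difference, the trimethylsilyl member's reaction energy less the methylthio member's, is itself a reaction energy: that of a formal exchange, the trimethylsilyl member's reaction run forwards and the methylthio member's run backwards.

The step from B3LYP-D3(BJ)/def2-SVP to ωB97M-V/def2-TZVP changes the reaction energy of the methylthio member by -2.8 kcal/mol and that of the trimethylsilyl member by -2.3 kcal/mol: the difference goes from +9.5 kcal/mol to +10.0 kcal/mol, a change of 0.5 kcal/mol.

For 330 counted pairs from 305 reactions of the class, the median sizes are 2.9 kcal/mol for the shift of a reaction energy and 0.4 kcal/mol for the change of a difference; in eight pairs out of ten the change stays at 0.7 kcal/mol or less; for the 193 pairs that can be ranked at B3LYP-D3(BJ)/def2-SVP, the ranking at ωB97M-V/def2-TZVP is the same in 174, reversed in none and too close to call in 19; the pairs counted for the class include this pair.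

For one more pair from the class, the difference at B3LYP-D3(BJ)/def2-SVP is kept as the estimate at ωB97M-V/def2-TZVP, with 0.7 kcal/mol either way covering eight cases out of ten; the ranking is kept in 174 of 193 ranked pairs; a difference changes by 0.4 kcal/mol in the median, a reaction energy on its own shifts by 2.9 kcal/mol: at least twice as much; the 0.7 kcal/mol reflects how the differences scatter, not how accurate either level is.

Carried over unchanged, this pair's difference would be off by 0.5 kcal/mol, within the 0.7 kcal/mol allowed; and the methylthio member keeps the lower reaction energy from B3LYP-D3(BJ)/def2-SVP to ωB97M-V/def2-TZVP.

How often such an estimate holds was counted on some computed cases of the class; for further cases it may hold less often.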